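I have one starting structure, `C[C@@H:7]1[CH:8]=[C:3](c2ccccc2Cl)[CH2:2][C:5](=O)[O:6]1`, and two paths out of it, and what differs between them is the alkene each one ends on. I read the molecule before anything else. The ring has six atoms. C5 carries the carbonyl oxygen and is bonded to O6 and to C2. C2 is a methylene carbon sitting between C5 and C3. C3 bears the chlorophenyl group and shares the ring's double bond with C8. C7 bears the methyl group and closes the ring through O6.

Now the first path as drawn: `C[C@@H:7]1[CH:8]=[C:3](c2ccccc2Cl)[CH2:2][C:5](=O)[O:6]1>>C/[CH:7]=[CH:8]\[C:3](c1ccccc1Cl)=[CH2:2].O=[C:5]=[O:6]`. And the second: `C[C@@H:7]1[CH:8]=[C:3](c2ccccc2Cl)[CH2:2][C:5](=O)[O:6]1>>C/[CH:7]=[CH:8]/[C:3](c1ccccc1Cl)=[CH2:2].O=[C:5]=[O:6]`. I compare the two lines atom by atom. Two bonds break on each: C2-C5 and C7-O6. C5 and O6 leave the ring as carbon dioxide, `O=[C:5]=[O:6]`. C2-C3 rises to a double bond. C8-C7 rises to a double bond. C3-C8 drops to a single bond. O6-C5 rises to a double bond. The list of changing bonds is identical on both paths, so bonds alone cannot separate them.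

I turn to the names. The diene comes out as the Z-alkene `[CH2:2]=[C:3](/[CH:8]=[CH:7]\C)c1ccccc1Cl` on one path. It comes out as the E-alkene `[CH2:2]=[C:3](/[CH:8]=[CH:7]/C)c1ccccc1Cl` on the other. The chlorophenyl group stays on C3 and the methyl group stays on C7 in both.

That leaves me three open questions. How high is each barrier from the shared reactant? Which breaking bond has come further at each transition state? What separates the two transition states?

I need one convention in place. By bond order is meant the Wiberg bond order in the IAO basis, by charge the IAO charge, at B3LYP-D3(BJ)/def2-SVP.

I take the Z-alkene path. Its saddle point shows lengths of 1.72 Å for C2-C5 and 2.29 Å for C7-O6 at the Z-alkene transition state. Now I move to the E-alkene path. Its saddle point has lengths of 1.70 Å for C2-C5 and 2.26 Å for C7-O6 at the E-alkene transition state. Where on the path do these two structures stand? The transition state is central in both paths.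

Next come the heights, and I fix the convention for them. Unless something else is named, an energy here is an electronic energy at ωB97M-V/def2-TZVP on geometries from B3LYP-D3(BJ)/def2-SVP in the gas phase, and a barrier is counted from the reactant at its lowest located minimum. I set the two paths side by side: from the Z-alkene path to the E-alkene path the barrier in electronic energy above the reactant at its lowest located minimum at ωB97M-V/def2-TZVP//B3LYP-D3(BJ)/def2-SVP in the gas phase goes down by 8.5 kcal/mol, from 47.4 kcal/mol to 38.9 kcal/mol. That gives me the verdict. The E-alkene path is favoured over the Z-alkene path, of the paths computed.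

Now I go back to the geometries, one question at a time. Which breaking bond has come further on the Z-alkene path? C7-O6 is further along than C2-C5 at the Z-alkene transition state. And on the E-alkene path? C7-O6 is further along than C2-C5 at the E-alkene transition state.

I check the distance and the charges next. The two paths are about the same in the C2-C5 distance, the charge on C2, the charge on C7, the charge on O6 and the charge on C5, all at the transition state.

I return to the other breaking bond and put its two values next to each other. The Z-alkene path has C7-O6 at 2.29 Å at the Z-alkene transition state. The E-alkene path has C7-O6 at 2.26 Å at the E-alkene transition state.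

What about the product side, with the diene and carbon dioxide apart? The reaction energy in electronic energy between the separate, relaxed molecules of the two sides at ωB97M-V/def2-TZVP//B3LYP-D3(BJ)/def2-SVP in the gas phase on the E-alkene path, 3.1 kcal/mol, is lower than that on the Z-alkene path, 5.8 kcal/mol.

I end on the level used for the geometries: the barrier in electronic energy above the reactant at its lowest located minimum at B3LYP-D3(BJ)/def2-SVP in the gas phase on the E-alkene path, 32.5 kcal/mol, is lower than that on the Z-alkene path, 40.3 kcal/mol.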